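Start with what the drawing alone tells. The reactant is `C[CH:4](C)[CH2:6][N:2]([CH:3]=O)[NH2:8]`: N2 carries a formyl group through C3, an amino nitrogen N8 with its hydrogen H8, and the methylene C6, which is joined to the branched carbon C4. The products are `[H]/[N:8]=[N+:2](\[CH:3]=O)[CH2-:6]` and `C[CH2:4]C`. Which bonds must change to get from one side to the other? C4-C6 breaks, and N8-H8 breaks as well. C4-H8 forms, so the hydrogen from the amino nitrogen ends up on the carbon that leaves, and propane departs. What stays is a fragment drawn with a positive formal charge on N2 and a negative one on C6. Five of the six named atoms form a ring at the transition state, and a bond that changes only in its computed order, N2-C3, lies outside that ring.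

How high is the barrier of such a step, asked before the case itself is computed? A sceptic wants a set of related reactions, and wants to know what relates them.

The members of the class share this much: C4-H8 forms, C4-C6 and N8-H8 break, and C6-N2 and N2-N8 and N2-C3 change their bond order (here C6-N2 and N2-C3 only in their computed order), from one reactant molecule, in the RGD1 data set, computed anew at B3LYP-D3(BJ)/def2-SVP. Nothing else is shared by rule. The numbers of the class are counted over 30 of the reactions of this class from the RGD1 data set that we have computed anew, each with a path of our own that joins its two ends.

Energies need a convention before they mean anything: the level is ωB97M-V/def2-TZVP//B3LYP-D3(BJ)/def2-SVP in the gas phase and the energies are given in electronic energy, unless something else is named; a barrier is counted from the minimum at the reactant end of the path.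

How much trust does an estimate from this set deserve? Tested on its own members, the card shows a mean absolute error of 8.5 kcal/mol for the card's own estimate of the barrier in electronic energy (the median of the other members), each member left out in turn.

Where does the set lie? The anchor is a median barrier of the class of 74.1 kcal/mol in electronic energy above the minimum at the reactant end of the path. How wide is the spread around it? At one end stands a 10th-percentile barrier of the class of 63.9 kcal/mol. At the other end stands a 90th-percentile barrier of the class of 92.6 kcal/mol.

What does that say for the case at hand? Here the class card's estimate of 74.0 kcal/mol for the barrier in electronic energy above the minimum at the reactant end of the path at ωB97M-V/def2-TZVP//B3LYP-D3(BJ)/def2-SVP in the gas phase, made without this reaction, came out 19.0 kcal/mol too low.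

The calculation of this reaction itself finds a 93.0 kcal/mol barrier in electronic energy above the minimum at the reactant end of the path at ωB97M-V/def2-TZVP//B3LYP-D3(BJ)/def2-SVP in the gas phase. And what lies at the product end? There the same calculation has a reaction energy of 55.5 kcal/mol in electronic energy between the minima at the two ends of the path at ωB97M-V/def2-TZVP//B3LYP-D3(BJ)/def2-SVP in the gas phase.

Where on the path does the saddle point sit? According to the optimised path, the saddle point is central.

The geometry remains. What do the transition states of the set look like in the two breaking bonds? They show a 10th-percentile C4-C6 length of 2.13 Å at the transition states of the class, then a median N8-H8 length of 1.27 Å and a 10th-percentile N8-H8 length of 1.21 Å.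

How do the card's lengths compare with this saddle point, bond by bond? The optimised structure has lengths of 1.47 Å for C4-H8 and 2.65 Å for C4-C6 and 1.24 Å for N8-H8 at the transition state. For the new bond to hydrogen, the class card's estimate of 1.44 Å for C4-H8 at the transition state, made without this reaction, came out 0.03 Å too short. For the carbon-carbon bond, the class card's estimate of 2.46 Å for C4-C6 at the transition state, made without this reaction, came out 0.19 Å too short. For the bond from nitrogen to hydrogen, the class card's estimate of 1.27 Å for N8-H8 at the transition state, made without this reaction, came out 0.03 Å too long.

How far has each bond come? A measure is needed for that: by bond order is meant the Wiberg bond order in the IAO basis, at B3LYP-D3(BJ)/def2-SVP. By that measure, at the transition state, C4-H8 is less advanced than C4-C6, and at the transition state, C4-C6 is further along than N8-H8.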